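What can be read off the drawings before any number is asked for? The alcohol `C[CH2:7][OH:5]` carries on C7 a methyl group, the hydrogen H7 and the hydroxyl oxygen O5, which holds H5. The nitrile `C[C:6]#[N:1]` has a methyl group on C6 and a triple bond from C6 to N1. The products are `C[CH:7]=[O:5]` and `C/[CH:6]=[N:1]/[H]`. Two hydrogens therefore change owner. C7-H7 breaks and H7-C6 forms. O5-H5 breaks and N1-H5 forms. C7-O5 rises to a double bond, and C6-N1 drops to a double bond. The reacting atoms C7, H7, C6, N1, H5 and O5 make a ring of six atoms at the transition state.

What would one expect from the structures alone? The forecaster reasoned that both transfers run through this single ring, so that the path should have one transition state and one stage. The forecaster thought that C6 would be the end of the triple bond that takes up a hydride-like H7. It reasoned that N1 would be only weakly basic until C6 had begun to accept electron density. The forecaster concluded that H7-C6 should change before O5-H5. The forecaster argued that a transfer of two hydrogens with neither metal nor acid to help should carry a high barrier. It expected the step to cost some energy overall, which should push the transition state toward the product side, so the guess was a late one.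

A sceptic needs conventions before numbers. For the energies, the level is B3LYP-D3(BJ)/def2-SVP in the gas phase and the energies are given in electronic energy, unless something else is named; a barrier is counted from the complex of the two partners. For the bonds, bond orders are Wiberg bond orders in the IAO basis and charges are IAO charges.

Where do the two hydrogens stand on the reactant side of the path? The calculation gives a point there: at 25% of the stretch of the path in which the bonds change the electronic energy at B3LYP-D3(BJ)/def2-SVP in the gas phase is 19.3 kcal/mol above the complex of the two partners, with H7-C6 at 1.77 Å (bond order 0.09), N1-H5 at 1.56 Å (0.17), C7-H7 at 1.12 Å (0.85), O5-H5 at 0.99 Å (0.71).

The next thing to know is the height of the top. The calculation gives a 35.1 kcal/mol barrier in electronic energy above the complex of the two partners at B3LYP-D3(BJ)/def2-SVP in the gas phase. Beside it stands a 44.2 kcal/mol barrier in electronic energy above the complex of the two partners at ωB97M-V/def2-TZVP//B3LYP-D3(BJ)/def2-SVP in the gas phase. On the height, the blind forecast of 48.0 kcal/mol for the barrier in electronic energy above the complex of the two partners at B3LYP-D3(BJ)/def2-SVP in the gas phase came out 12.9 kcal/mol too high.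

Where along the bond changes does this top lie? According to the calculation, the transition state lies at 49% of the stretch of the path in which the bonds change. On the position, the blind forecast that the transition state would be late does not hold: judged by how far the bond changes have come, the transition state is central.

What do H7 and H5 look like at the top itself? There the calculation finds that at 49% of the stretch of the path in which the bonds change the electronic energy at B3LYP-D3(BJ)/def2-SVP in the gas phase is 35.1 kcal/mol above the complex of the two partners, with H7-C6 at 1.37 Å (bond order 0.44), N1-H5 at 1.24 Å (0.48), C7-H7 at 1.36 Å (0.48), O5-H5 at 1.22 Å (0.40).

Now the question of sequence, which the forecaster had staked a claim on. For the two new bonds the calculation says that along the path N1-H5 and H7-C6 change together. For the two old bonds it says that along the path O5-H5 and C7-H7 change together. On the sequence: the blind forecast that H7-C6 would change before O5-H5 along the path stays open: the calculation does not settle it.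

What remains to look at is the product side, where the four bonds to hydrogen can be checked once again. The calculation gives a point there: at 74% of the stretch of the path in which the bonds change the electronic energy at B3LYP-D3(BJ)/def2-SVP in the gas phase is 21.3 kcal/mol above the complex of the two partners, with H7-C6 at 1.14 Å (bond order 0.80), N1-H5 at 1.02 Å (0.80), C7-H7 at 1.70 Å (0.11), O5-H5 at 1.64 Å (0.10).

Is there any pause between the two transfers along the way? On the shape of the path, the blind forecast that the path would run in one stage holds: along the path the bonds change in one stage.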